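Student: Can you take me through this step, atom by atom?

Tutor: Start with the drawing, `C[C@@H:1]1[S:6][CH:7]=[C:9]1c1ccccn1>>C/[CH:1]=[C:9](\c1ccccn1)[CH:7]=[S:6]`. C1 carries a methyl group and one hydrogen, C7 carries one hydrogen, and C9 carries a pyridyl group, attached through the ring carbon beside the pyridine nitrogen. As drawn, from left to right, this step is a four-electron ring opening of a 2H-thiete.

The thiete is a four-membered ring of C1, S6, C7 and C9, with its one double bond between C7 and C9, and C1 is a stereocentre as drawn. The product is an open-chain thioaldehyde: the chain runs from the methyl group through C1, C9 and C7 and ends at S6. The S6-C1 bond breaks, and that opens the ring. C9-C1 rises to a double bond, S6-C7 rises to a double bond, and C7-C9 drops to a single bond. Each double bond of the open chain lies between two atoms that were already bonded in the thiete. C1 is now a doubly bonded carbon, and the methyl group and the pyridyl group are drawn cis across C9-C1.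

All energies are electronic energies in the gas phase; reaction energies are differences between the reactant and the product, each at its lowest located minimum; one set of geometries, optimised at B3LYP-D3(BJ)/def2-SVP, serves both levels. For this step the calculation gives a reaction energy of 1.1 kcal/mol at M06-2X/def2-TZVP and of 1.7 kcal/mol at ωB97M-V/def2-TZVP, a shift of +0.6 kcal/mol. Within the class, over 106 counted steps, the same change of level shifts the reaction energy by +1.4 kcal/mol in the median, by +0.6 kcal/mol to +2.1 kcal/mol in eight of ten; this step, one of those counted, lies at the lower end of that span. For a further step in this class, the class's rule gives that step's reaction energy at ωB97M-V/def2-TZVP as the one at M06-2X/def2-TZVP plus 1.4 kcal/mol, usually to within 0.8 kcal/mol, as far as that span reaches from the median; such a margin covers the move from one level to the other and says nothing of the error left at the second; the margin, 0.8 kcal/mol, is more than half of the median's 1.4 kcal/mol: the rule tells which way the reaction energy shifts rather than by how much. On this step: 1.1 kcal/mol plus 1.4 kcal/mol gives 2.5 kcal/mol; the value computed at ωB97M-V/def2-TZVP is 1.7 kcal/mol, 0.8 kcal/mol away, inside the margin; if the 1.4 kcal/mol is left out, the gap comes to 0.6 kcal/mol, which is less: this step fares better without the rule.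

How often such an estimate holds was counted on some computed cases of the class; for further cases it may hold less often.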